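What has to happen to get from left to right in `CCC[C:8]1=[CH:6][C@@H:5](C)[S:7](=O)(=O)[CH2:3]1>>CCC[C:8](/[CH:6]=[CH:5]/C)=[CH2:3].O=[S:7]=O`, and how high is the barrier for it?

Start with the bonds, since everything else hangs on them. C5-S7 breaks and C3-S7 breaks: these are the two bonds that hold the sulfur in the ring. No bond appears between atoms that were unconnected on the left. The remaining changes are changes of bond order along the carbons: C5-C6 rises to a double bond, C8-C3 rises to a double bond, and C6-C8 drops to a single bond.

Now read the left-hand structure atom by atom, so that those five changes have a place. The ring has five members: C8, C6, C5, S7 and C3. S7 stands between C5 and C3 and carries two doubly bonded oxygens. C3 is a methylene group joined to S7 and C8. C8 carries the propyl chain and is double bonded to C6, which bears one hydrogen. C5 bears the methyl group and one hydrogen, and it is the stereocentre of the ring.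

Then read the right-hand side. S7 leaves with both of its oxygens as sulfur dioxide. The carbons stay behind as an open chain, a diene. C3 is now a methylene end double bonded to C8, C8 still carries the propyl chain and is singly bonded to C6, and C6 is double bonded to C5. As drawn, C8 and the methyl group stand trans across that double bond, and the stereocentre at C5 is gone. The propyl chain and the methyl group keep all their own bonds, and they stay out of the list of changes.

All five changes belong to one step, with one saddle point between the ring and the two products. The remaining question is the height of that saddle point.

Each number in a solvent rests on single points at the gas-phase geometries, in electronic energy at B3LYP-D3(BJ)/def2-SVP, and is set against the gas phase; the barrier is counted from the minimum at the reactant end of the path; up to 0.5 kcal/mol counts as about the same. For this step the calculation finds a barrier of 19.5 kcal/mol in the gas phase. Acetonitrile raises the barrier by 0.5 kcal/mol in the conductor-like model and raises it by 0.4 kcal/mol in SMD: both count as about the same as in the gas phase. Toluene raises the barrier by 0.4 kcal/mol in the conductor-like model and raises it by 0.1 kcal/mol in SMD: both count as about the same as in the gas phase. Between the two solvents in the conductor-like model the barrier differs by 0.1 kcal/mol, which counts as about the same. Charges are IAO charges. The labelled atoms are the five ring atoms as drawn, C3, C5, C6, C8 and S7: at them C5-S7 and C3-S7 break, C5-C6 and C8-C3 rise to double bonds, and C6-C8 drops to a single bond. Signs aside, the labelled atoms bear 0.60 e less charge at the transition state than at the reactant end of the path. Of every 100 steps computed alike whose labelled atoms bear over 0.10 e less charge, signs aside, at the transition state, acetonitrile in the conductor-like model lowers the barrier in 31, leaves it about the same in 35 and raises it in 34: this step is one of the 35 with about the same barrier; in SMD acetonitrile leaves this step's barrier about the same. On the same geometries the more reliable ωB97M-V/def2-TZVP gives this step a gas-phase barrier of 33.3 kcal/mol.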